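A: Start with what is drawn. The reactant `C[C:8]1=[C:1](N)O[CH2:7][C:4]1=[O:5]` is a five-membered ring. C1 carries an amino group and the ring oxygen, and it is double-bonded to C8, which bears a methyl group. C4 is the carbonyl carbon with O5 on it, and the methylene C7 sits between C4 and the ring oxygen.

B: And the product?

A: It is `C[C:8](=[C:4]=[O:5])[C@@:1]1(N)[CH2:7]O1`. C7-C4 breaks and C7-C1 forms, so the methylene moves across C8 and closes a three-membered ring with C1 and the oxygen. The reacting atoms C7, C4, C8 and C1 make a ring of four atoms at the transition state. As drawn, C4-C8 rises to a double bond and C1-C8 drops to a single bond.

B: What would someone say who had only these drawings?

A: The forecaster reasoned that the carbonyl group pulls electrons and weakens the old bond to the methylene. It expected that bond to lengthen ahead of the other, with the new bond forming only when the old one was largely gone. The forecaster pictured a bond-breaking stage and then a ring-closing stage through a single transition state.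

B: And where on the path would the transition state be?

A: The forecaster argued that a five-membered conjugated ring is given up for a three-membered ring and a cumulated double bond. It reasoned that the step should therefore be strongly uphill and that the transition state should look like the product. For the same reasons it expected a very high barrier.

B: Then walk along the path. Two conventions before anything else.

A: On bonding, by bond order is meant the Wiberg bond order in the IAO basis, by charge the IAO charge. On energies, energies are given in electronic energy at B3LYP-D3(BJ)/def2-SVP in the gas phase, unless something else is named, and a barrier is counted from the minimum at the reactant end of the path.

B: Where does the methylene stand at the reactant end of the bond changes?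

A: The calculation gives a point there: at 4% of the stretch of the path in which the bonds change the electronic energy at B3LYP-D3(BJ)/def2-SVP in the gas phase is 40.3 kcal/mol above the minimum at the reactant end of the path, with C7-C1 at 2.11 Å (bond order 0.02), C7-C4 at 1.72 Å (0.84).

B: Next I want the top. Where does it lie?

A: According to the calculation, the transition state comes at 62% of the stretch of the path in which the bonds change. On its position: the blind forecast that the transition state would be late does not hold: judged by how far the bond changes have come, the transition state is central.

B: How high is it?

A: The calculation gives a barrier of 77.7 kcal/mol in electronic energy above the minimum at the reactant end of the path at B3LYP-D3(BJ)/def2-SVP in the gas phase. On the same geometries the second method gives a barrier of 77.3 kcal/mol in electronic energy above the minimum at the reactant end of the path at ωB97M-V/def2-TZVP//B3LYP-D3(BJ)/def2-SVP in the gas phase.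

B: How does the guess stand against that height?

A: Here the blind forecast of 58.0 kcal/mol for the barrier in electronic energy above the minimum at the reactant end of the path at B3LYP-D3(BJ)/def2-SVP in the gas phase came out 19.7 kcal/mol too low.

B: Now the two bonds at C7. Where does each reach its midpoint?

A: In the calculation C7-C4 is half changed at 48% of the stretch of the path in which the bonds change, and C7-C1 is half changed at 64% of that stretch.

B: Does that fix a sequence?

A: On the sequence: the blind forecast that C7-C4 would change before C7-C1 along the path has the numbers leaning for it: they put C7-C4 ahead, though not by enough on every measure for a firm call.

B: And the shape of the path as a whole?

A: On that, the forecast that the path would run in two stages does not hold: the path runs in one stage.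

B: Finish at the product end. What do the three-membered ring and the departed carbonyl carbon look like there?

A: The calculation closes the stretch like this: at 99% of the stretch of the path in which the bonds change the electronic energy at B3LYP-D3(BJ)/def2-SVP in the gas phase is 61.5 kcal/mol above the minimum at the reactant end of the path, with C7-C1 at 1.55 Å (bond order 0.88), C7-C4 at 2.48 Å (0.03).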